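At the reactant end of the path two separate molecules stand side by side: the azide `CN=[N+]=[N-]`, written with labels as `C[N:4]=[N+:1]=[N-:2]`, and the enol acetate `CC(=O)OC1=CCCC1`, written with labels as `CC(=O)O[C:5]1=[CH:3]CCC1`. In the azide, three nitrogen atoms form a chain. N4 carries the methyl group, N1 is the central atom with the formal positive charge, and N2 is the terminal atom with the formal negative charge. In the enol acetate, a carbon-carbon double bond lies inside a five-membered carbocycle. C5 carries the acetoxy group, and C3 carries a hydrogen atom.

The product `CC(=O)O[C@:5]12CCC[C@H:3]1[N:4](C)[N:1]=[N:2]2` shows what has to happen. N4-C3 forms and N2-C5 forms, so a second five-membered ring is fused onto the carbocycle along C3-C5. C3-C5 drops to a single bond, and N4-N1 drops to a single bond as well. The drawn product keeps a double bond between N1 and N2. The reacting atoms N4, N1, N2, C5 and C3 make up a ring of five atoms at the transition state.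

Three matters are left open by the drawings. Where do the atoms stand, and what is the energy, at the two ends of the stretch in which the bonds change? How high is the barrier? Do the two new bonds from nitrogen to carbon change together or one after the other?

Two conventions are needed for what comes next. Throughout, charges are IAO charges and bond orders are Wiberg bond orders in the IAO basis. Likewise, energies are given in electronic energy at B3LYP-D3(BJ)/def2-SVP in the gas phase, unless something else is named, and a barrier is counted from the complex of the two partners.

The quantities to watch at the reactant end of the stretch are the two separations between nitrogen and carbon across the gap between the partners. In the calculation, 2% into the stretch of the path in which the bonds change, the electronic energy at B3LYP-D3(BJ)/def2-SVP in the gas phase stands at 10.7 kcal/mol above the complex of the two partners; N4-C3 is 2.48 Å long (bond order 0.06), N2-C5 is 2.56 Å long (0.05).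

The next matter is the top of the profile. The computed path shows a barrier in electronic energy above the complex of the two partners at B3LYP-D3(BJ)/def2-SVP in the gas phase that comes to 19.9 kcal/mol. A single-point evaluation on the same geometries returns a barrier in electronic energy above the complex of the two partners at ωB97M-V/def2-TZVP//B3LYP-D3(BJ)/def2-SVP in the gas phase that comes to 23.3 kcal/mol.

The question of sequence concerns the same pair of contacts, one at the methyl-bearing nitrogen and one at the terminal nitrogen. On this point, along the path N4-C3 and N2-C5 change together.

What remains is the product end, where the same two distances and their bond orders are again the things to read, now within the newly closed heterocycle. There, 98% into the stretch of the path in which the bonds change, the electronic energy at B3LYP-D3(BJ)/def2-SVP in the gas phase stands at 18.5 kcal/mol below the complex of the two partners; N4-C3 is 1.57 Å long (bond order 0.91), N2-C5 is 1.59 Å long (0.91).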